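Let us start with what is drawn. The reactant is `C[C-]=[N+]=C=NC=O`, and with labels it reads `C[C-:6]=[N+:9]=[C:8]=NC=O`. C6 carries a methyl group and the formal negative charge. Its neighbour N9 carries the formal positive charge and sits between two double bonds, one to C6 and one to C8. C8 in turn is doubly bonded to a further nitrogen, and that nitrogen bears a formyl group. So we have an open chain of cumulated double bonds, with a methyl group at one end and a formyl group at the other.

Now the product, `C[c:6]1/[c:8](=N\C=O)[n:9]1`. C6 and C8 were both bonded to N9 and are now bonded to each other, so a ring of three atoms closes. The bond C8-C6 forms. The methyl group stays on C6, and the nitrogen with the formyl group stays outside the ring, still doubly bonded to C8. The formal charges are gone from the drawing.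

We have one saddle point, with the minima on both sides of it, all optimised at B3LYP-D3(BJ)/def2-SVP. What do we want to know? How high is the climb to that saddle point, and what number do we write down when we take the same structures to the other levels we have? A word on conventions before any energy goes on the board: what follows is electronic energy at B3LYP-D3(BJ)/def2-SVP in the gas phase wherever nothing else is named, with each barrier counted from the minimum at the reactant end of the path.

For the ring closure our optimisation yields a 17.2 kcal/mol barrier in electronic energy above the minimum at the reactant end of the path at B3LYP-D3(BJ)/def2-SVP in the gas phase. Next we leave the dispersion term out, and the single points come out as a 17.2 kcal/mol barrier in electronic energy above the minimum at the reactant end of the path at B3LYP/def2-SVP//B3LYP-D3(BJ)/def2-SVP in the gas phase. Then we change both the functional and the basis set, and we get a 10.2 kcal/mol barrier in electronic energy above the minimum at the reactant end of the path at ωB97M-V/def2-TZVP//B3LYP-D3(BJ)/def2-SVP in the gas phase.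

The reaction energies go in a column of their own. At the geometry's own level we find a -20.9 kcal/mol reaction energy in electronic energy between the minima at the two ends of the path at B3LYP-D3(BJ)/def2-SVP in the gas phase. With the dispersion term left out, we have a -20.2 kcal/mol reaction energy in electronic energy between the minima at the two ends of the path at B3LYP/def2-SVP//B3LYP-D3(BJ)/def2-SVP in the gas phase. The third entry is a -29.3 kcal/mol reaction energy in electronic energy between the minima at the two ends of the path at ωB97M-V/def2-TZVP//B3LYP-D3(BJ)/def2-SVP in the gas phase.

Now the shifts of the barrier, in the same order. As for the dispersion term, at B3LYP-D3(BJ)/def2-SVP, in electronic energy, the D3(BJ) dispersion term moves the barrier, counted from the minimum at the reactant end of the path, by 0.1 kcal/mol, which counts as about the same. As for the third level, going from B3LYP-D3(BJ)/def2-SVP to ωB97M-V/def2-TZVP//B3LYP-D3(BJ)/def2-SVP, in electronic energy in the gas phase, lowers the barrier, counted from the minimum at the reactant end of the path, by 7.0 kcal/mol.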